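`CO[C:6]([O:3][CH2:1][C:4](c1ccncc1)=[CH2:8])=[S:5]`

A methoxy group sits on C6 and a pyridine ring sits on C4 in the step `CO[C:6]([O:3][CH2:1][C:4](c1ccncc1)=[CH2:8])=[S:5]>>CO[C:6](=[O:3])[S:5][CH2:8][C:4](c1ccncc1)=[CH2:1]`. The pyridine ring is joined to C4 through its carbon opposite the ring nitrogen.

The step drawn here, read from left to right, is a [3,3] rearrangement of an O-allylic thiono compound to the S-allylic thiolo compound, drawn as one step.

What is the molecule on the left? In `[CH2:8]=[C:4]([CH2:1][O:3][C:6](=[S:5])OC)c1ccncc1`, C6 bears the methoxy group, a double bond to S5 and a single bond to O3. O3 links C6 to the methylene carbon C1, and C1 is bonded to C4. C4 holds a double bond to the terminal methylene carbon C8.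

What is the molecule on the right? In `[CH2:1]=[C:4]([CH2:8][S:5][C:6](=[O:3])OC)c1ccncc1`, C6 bears the methoxy group, a double bond to O3 and a single bond to S5. S5 links C6 to the methylene carbon C8, and C8 is bonded to C4. C4 holds a double bond to the terminal methylene carbon C1.

What do the carbon atoms of the allylic unit carry? C4 carries no hydrogen, and C1 and C8 carry two hydrogens each.

Which bonds differ between the two sides? S5-C8 is the new bond, and O3-C1 is lost. C6-O3 rises to a double bond, and S5-C6 drops to a single bond. C1-C4 rises to a double bond, and C4-C8 drops to a single bond.

The geometries come from B3LYP-D3(BJ)/def2-SVP and stay the same at both levels; each reaction energy is taken between the reactant and the product, each at its lowest located minimum; electronic energies in the gas phase are used throughout. The reaction energy of this step is -18.4 kcal/mol at M06-2X/def2-TZVP, -20.1 kcal/mol at ωB97M-V/def2-TZVP, a shift of -1.7 kcal/mol. Among the 344 steps counted for this class, the median shift is -1.4 kcal/mol, with eight of ten between -1.8 kcal/mol and -1.1 kcal/mol; this step, one of those counted, lies inside that span. For a further step in this class, take 1.4 kcal/mol off its reaction energy at M06-2X/def2-TZVP to estimate the one at ωB97M-V/def2-TZVP, allowing 0.4 kcal/mol, that span's farthest reach from its median; what the margin covers is the shift's spread among the counted steps, not the error of either level. Worked on this step, -18.4 kcal/mol less 1.4 kcal/mol makes -19.8 kcal/mol, against -20.1 kcal/mol at ωB97M-V/def2-TZVP; the two values lie 0.3 kcal/mol apart, inside the margin.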